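`[H]/N=[C:2](\C)[C@H:1](C)[C:7](N)=[O:4]`

A: Begin with the bonds. C2-O4 forms and C1-C2 breaks. Beside these, C1-C7 rises to a double bond and C7-O4 drops to a single bond. The reactant is `[H]/N=[C:2](\C)[C@H:1](C)[C:7](N)=[O:4]` and the product is `[H]/N=[C:2](\C)[O:4]/[C:7](N)=[CH:1]/C`.

B: Let me read that off the drawing. C2 is the imine carbon, carrying a methyl group and the nitrogen with its hydrogen. C1 is the neighbouring carbon, with a methyl group and a hydrogen of its own. C7 is the amide carbon, and O4 is its oxygen.

A: Yes. The imine carbon leaves C1 and ends up on O4. The chain C2, C1, C7, O4 is already there in the reactant, so joining its two ends closes a ring. At the transition state the reacting atoms form a ring of four atoms.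

B: Then the product has C2 bound to oxygen, and the amide carbon has turned into one end of an alkene. Whole reaction, please.

A: `[H]/N=[C:2](\C)[C@H:1](C)[C:7](N)=[O:4]>>[H]/N=[C:2](\C)[O:4]/[C:7](N)=[CH:1]/C`.

B: My questions, then. Where on the path does the transition state lie? How long are C2-O4 and C1-C2 at the points we look at, and what are their bond orders there? And how high is the barrier?

A: Two conventions before any number. On the bonds, bond orders are Wiberg bond orders in the IAO basis. On the energies, what follows is electronic energy at B3LYP-D3(BJ)/def2-SVP in the gas phase wherever nothing else is named, with each barrier counted from the minimum at the reactant end of the path.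

B: Good. Walk from the reactant end. Pick a point on the climb and look at the pair of atoms C2 and O4, and at the bond to C1.

A: In the calculation, at 26% of the stretch of the path in which the bonds change the electronic energy at B3LYP-D3(BJ)/def2-SVP in the gas phase is 59.7 kcal/mol above the minimum at the reactant end of the path, with C2-O4 at 1.89 Å (bond order 0.23), C1-C2 at 1.90 Å (0.73).

B: Now the position of the saddle point. Where is it?

A: Along the computed path, the transition state lies at 42% of the stretch of the path in which the bonds change. As for its character, judged by how far the bond changes have come, the transition state is central.

B: And is there any second event on the way, or an intermediate?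

A: On that, the path has a single stage.

B: How far along does each of the two bonds reach its midpoint?

A: For the new bond, C2-O4 is half changed at 41% of the stretch of the path in which the bonds change. For the old one, C1-C2 is half changed at 38% of that stretch.

B: I will leave those two side by side. Next, a point beyond the saddle. The same two distances are what to look at there, and the energy with them.

A: On the product side of the saddle, at 51% of the stretch of the path in which the bonds change the electronic energy at B3LYP-D3(BJ)/def2-SVP in the gas phase is 72.0 kcal/mol above the minimum at the reactant end of the path, with C2-O4 at 1.58 Å (bond order 0.73), C1-C2 at 2.18 Å (0.22).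

B: That leaves the height. What does the top of the path cost?

A: The optimised saddle point gives a 76.2 kcal/mol barrier in electronic energy above the minimum at the reactant end of the path at B3LYP-D3(BJ)/def2-SVP in the gas phase.

B: And with the second functional on the same geometries?

A: The single-point energies give a 76.2 kcal/mol barrier in electronic energy above the minimum at the reactant end of the path at ωB97M-V/def2-TZVP//B3LYP-D3(BJ)/def2-SVP in the gas phase.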